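`OC[c:3]1c[cH:9][cH:11][cH:13][c:8]1[O:7][CH2:1][CH:6]=[CH2:10]`

I start with what stays the same. In both reactions an allyl group sits on O7, and O7 sits on the ring carbon C8. The other chain end, C10, is a terminal methylene. C13 is a ring carbon next to C8 and carries a hydrogen. One bond forms, C13-C10, and one breaks, O7-C1. C8-O7 rises to a double bond, C1-C6 rises to a double bond and C6-C10 drops to a single bond. The ring ends as a ketone with the allyl group on C13.

Now the change. The two starting molecules are `[CH2:10]=[CH:6][CH2:1][O:7][c:8]1[cH:13][cH:11][cH:9]c[c:3]1CO` and `[CH2:10]=[CH:6][CH2:1][O:7][c:8]1[cH:13][cH:11][cH:9][cH:3][c:5]1COC`. The hydroxymethyl member has a hydrogen on the side-chain oxygen, and the methoxymethyl member has a methyl there. That side chain stands on the other ring neighbour of C8: C3 in the hydroxymethyl member, C5 in the methoxymethyl member. The oxygen that differs is two bonds from that ring carbon. I place the change further off, on no atom that gains or loses a bond and next to none.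

Two things are open. What does that methyl do to the barrier? What happens at the bonds that change?

I need energies now. Unless something else is named, an energy here is an electronic energy at ωB97M-V/def2-TZVP on geometries from B3LYP-D3(BJ)/def2-SVP in the gas phase, and a barrier is counted from the reactant at its lowest located minimum. In the calculation, from the methoxymethyl member to the hydroxymethyl member the barrier in electronic energy above the reactant at its lowest located minimum at ωB97M-V/def2-TZVP//B3LYP-D3(BJ)/def2-SVP in the gas phase goes down by 1.6 kcal/mol, from 39.8 kcal/mol to 38.2 kcal/mol.

Next, the transition states. The ring at each one has six atoms, in a chair. I also fix how I count progress: the bond orders are of Wiberg's kind, in the IAO basis, at B3LYP-D3(BJ)/def2-SVP. O7-C1 is the bond on the oxygen attached to C8, and I take it together with the new bond at C13. Which of the two has come further in each member? I begin with the methyl-capped side chain. At the transition state of the methoxymethyl member, C13-C10 is less advanced than O7-C1. Now the free hydroxyl side chain. O7-C1 is further along than C13-C10 at the transition state of the hydroxymethyl member.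

How do the two members compare in progress, bond by bond? The two members are about the same in the mean share of their change in bond order that the two forming and breaking bonds have made, the share of its change in bond order that C13-C10 has made, the share of its change in bond order that O7-C1 has made and the synchronicity, all at the transition state. Where on the path does each saddle point sit? The transition state is central in both members.

Now the end of the step, the ketone in each case. In the calculation, the reaction energy in electronic energy between the separate, relaxed molecules of the two sides at ωB97M-V/def2-TZVP//B3LYP-D3(BJ)/def2-SVP in the gas phase for the methoxymethyl member, 7.7 kcal/mol, and that for the hydroxymethyl member, 7.5 kcal/mol, are about the same.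

I finish with the level of the geometries. For the same structures, the barrier in electronic energy above the reactant at its lowest located minimum at B3LYP-D3(BJ)/def2-SVP in the gas phase for the methoxymethyl member, 33.4 kcal/mol, is higher than that for the hydroxymethyl member, 30.8 kcal/mol.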